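The bonds to be made stand in this drawing of the trimethylsilyl member: `C[Si](C)(C)[N:4]=[N+:2]=[N-:3].FC(F)C[C:6]#[CH:9]>>C[Si](C)(C)[n:4]1[n:2][n:3][cH:9][c:6]1CC(F)F`. N4-C6 forms and N3-C9 forms, and those two new bonds tie the chain of three nitrogens to the two alkyne carbons. Nothing breaks outright as drawn. N2-N3 and C6-C9 both stay in the product as ring bonds, and the drawing shows a ring of five atoms, three nitrogens and two carbons. As drawn, the azide has the plus charge on N2 and the minus charge on N3, with N4 neutral. N4 is the end that holds the group, and N3 is the bare end.

The alkyne is the same in all four cases: `[CH:9]#[C:6]CC(F)F`. C6 carries the difluoroethyl chain and C9 carries the hydrogen. Both stay where they are in the product. The group on N4 and the chain on C6 therefore end up on neighbouring ring atoms, and every drawn product joins N4 to C6 in this way.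

One thing changes from case to case, and that is the group on N4. In `C[Si](C)(C)[N:4]=[N+:2]=[N-:3]` a silicon atom sits on N4 and holds three methyl groups. The azide `[N-:3]=[N+:2]=[N:4]c1ccc(C(F)(F)F)cc1` puts an aromatic ring on N4, with the trifluoromethyl group on the ring carbon opposite the nitrogen. With `CS(=O)(=O)[N:4]=[N+:2]=[N-:3]` it is a sulfur atom on N4, and that sulfur holds two oxygens and a methyl group. Finally, `N#CC[N:4]=[N+:2]=[N-:3]` has a methylene carbon on N4, with the cyano group on that carbon.

Sorted by the atom bonded to N4, the four fall into three sets: carbon in the 4-(trifluoromethyl)phenyl and cyanomethyl members, silicon in the trimethylsilyl member, sulfur in the methylsulfonyl member. In all of them the change sits directly on a reacting atom, and the alkyne stays untouched.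

That leaves plenty to ask before committing an azide to a flask. Which of the four has the lowest climb? Does the finished ring come out differently from one group to the next? How far have the new bonds come at the top of the climb, and what does the charge on N4 do from one azide to another?

How high is the climb in each case? The level is ωB97M-V/def2-TZVP//B3LYP-D3(BJ)/def2-SVP in the gas phase, the energies are given in electronic energy and a barrier is counted from the complex of the two partners, unless something else is named. Side by side, in rising order of the barrier in electronic energy above the complex of the two partners at ωB97M-V/def2-TZVP//B3LYP-D3(BJ)/def2-SVP in the gas phase: the cyanomethyl member, 23.6 kcal/mol, and the methylsulfonyl member, 23.9 kcal/mol, about the same; the 4-(trifluoromethyl)phenyl member, 25.7 kcal/mol, and the trimethylsilyl member, 26.3 kcal/mol, about the same. The calculation finds a range of 2.7 kcal/mol between the lowest and the highest value of the barrier in electronic energy above the complex of the two partners at ωB97M-V/def2-TZVP//B3LYP-D3(BJ)/def2-SVP in the gas phase in the series.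

What else changes from one azide to the next? The other end of the path is the obvious place to look, with the finished ring in hand. In rising order of the reaction energy in electronic energy between the minima at the two ends of the path at ωB97M-V/def2-TZVP//B3LYP-D3(BJ)/def2-SVP in the gas phase: the cyanomethyl member, -69.8 kcal/mol; the 4-(trifluoromethyl)phenyl member, -64.2 kcal/mol; the trimethylsilyl member, -62.0 kcal/mol; the methylsulfonyl member, -60.1 kcal/mol.

Does the reaction energy go along with the barrier here?

Among the four members, in two of the four pairs that differ in both, the lower barrier in electronic energy above the complex of the two partners at ωB97M-V/def2-TZVP//B3LYP-D3(BJ)/def2-SVP in the gas phase goes with the lower reaction energy between the minima at the two ends of the path, in the other two with the higher: the two do not go one way together.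

Now to the reacting atoms themselves. Bond orders are Wiberg bond orders in the IAO basis and charges are IAO charges, at B3LYP-D3(BJ)/def2-SVP.

How far along are N4-C6 and N3-C9 at the top of the climb, and which of the two new bonds has come further? The transition state is early in all four members. With silicon on N4, N4-C6 stands at 23% of its change in bond order at the transition state of the trimethylsilyl member, and N3-C9 stands at 25% of its change in bond order. At the transition state of the trimethylsilyl member, N3-C9 and N4-C6 are about equally far along. The azide with the methylene carbon on N4 gives a second case: N4-C6 stands at 20% of its change in bond order at the transition state of the cyanomethyl member, while N3-C9 stands at 23% of its change in bond order. Here too, N3-C9 and N4-C6 are about equally far along at the transition state of the cyanomethyl member. Where an aromatic ring holds N4, N4-C6 stands at 20% of its change in bond order at the transition state of the 4-(trifluoromethyl)phenyl member, and N3-C9 stands at 25% of its change in bond order. With sulfur on N4, N4-C6 stands at 20% of its change in bond order at the transition state of the methylsulfonyl member, and N3-C9 stands at 25% of its change in bond order.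

N4 is the atom that carries the group, and its charge at the transition state is the next thing to read. The computed values start with a charge of -0.45 e on N4 at the transition state of the trimethylsilyl member and a charge of -0.19 e on N4 at the transition state of the 4-(trifluoromethyl)phenyl member. Beside them stand a charge of -0.47 e on N4 at the transition state of the methylsulfonyl member and a charge of -0.22 e on N4 at the transition state of the cyanomethyl member.

Does the charge on N4 go along with the barrier here?

Among the four members, in two of the three pairs that differ in both, the lower barrier in electronic energy above the complex of the two partners at ωB97M-V/def2-TZVP//B3LYP-D3(BJ)/def2-SVP in the gas phase goes with the more negative charge on N4 at the transition state, in the other one with the less negative: the two do not go one way together; in one further pair the barrier differs though that charge does not.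

C6, the alkyne carbon that bonds to N4, comes next. In rising order of the charge on C6 at the transition state: the trimethylsilyl member, -0.02 e, and the 4-(trifluoromethyl)phenyl member, -0.01 e, and the cyanomethyl member, -0.01 e, about the same; the methylsulfonyl member, 0.02 e.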